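A: Two bonds change in `Fc1c(N)c2c(n(cc(c2=O)C(=O)O)C2CC2)c(c1N1CCN[C@H](C[N:7](C)C)C1)F.[CH3:9][Br:3]>>C1C(C1)n1cc(C(=O)O)c(=O)c2c1c(c(N1CCN[C@@H](C1)C[N+:7]([CH3:9])(C)C)c(F)c2N)F.[Br-:3]`: N7-C9 forms and C9-Br3 breaks. What happens here is a displacement of halide from an alkyl halide by a tertiary amine.

B: Read the partners for me. Which atom is N7?

A: It is the side-chain nitrogen of the substrate, carrying two methyl groups and a methylene link to a ring. That ring has six members, two of them nitrogen. C9 is the carbon of the bromomethane. In the product N7 bears three methyl groups and the methylene link, with a formal positive charge, and Br3 is a bromide anion. The left side holds two neutral molecules, the right side a cation and an anion.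

B: Then what is open? How high is the saddle point, in which kind of energy, and counted from where?

A: Fine: the scale is gas-phase electronic energy, from the separated molecules, except where stated. The neural network potential OrbMol v2 provided the energies and geometries.

B: And the number for this step?

A: The saddle point carries a 23.0 kcal/mol barrier, in electronic energy, above the isolated molecules. The path was traced from a single initial conformer.

B: That is the bare electronic figure. What does free energy make of it?

A: On the scale of free energy (low modes treated after Grimme, 298 K, 1 atm), the barrier from the isolated molecules lies 13.5 kcal/mol higher than in electronic energy. The same saddle point then carries a 36.5 kcal/mol barrier, in free energy, above the isolated molecules.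

B: What does the low-mode treatment do in that figure?

A: The treatment after Grimme places each vibration's entropy between that of a harmonic oscillator and that of a free rotor, the softer the vibration the nearer the rotor, while zero-point energy and enthalpy stay harmonic.

B: Now the zero. What if the two partners are counted as one pair, lying in contact?

A: From the complex of the two partners the electronic barrier is 5.5 kcal/mol higher than from the separated molecules. That zero gives a 28.5 kcal/mol barrier, in electronic energy, above the complex of the two partners. For the free energy, the same zero gives a 30.4 kcal/mol barrier, in free energy, above the complex of both partners. The potential aims to copy ωB97M-V/def2-TZVPD.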